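Which bonds have to be made and broken in `C[S@@:9](=O)[O:1][CH2:7][C:8](c1ccc(F)cc1)=[CH2:4]>>C[S@:9](=O)([CH2:4][C:8](c1ccc(F)cc1)=[CH2:7])=[O:1]`?

The bond C4-S9 forms and the bond C7-O1 breaks. As drawn, from left to right, this step is a [2,3] rearrangement of an allyl sulfinate to an allyl sulfone. On the left stands the sulfinate. Its sulfur, S9, carries a methyl group, one doubly bonded oxygen and O1, and O1 links S9 to the methylene carbon C7 through two single bonds. C7 is joined to C8, the middle carbon of the three-carbon chain. C8 carries a para-fluorophenyl ring and a double bond to the terminal methylene carbon C4. On the right stands the sulfone. Its sulfur, S9, carries the methyl group, two doubly bonded oxygens, one of them O1, and the new bond to C4. O1 is bonded to sulfur alone. C4 is a methylene carbon with single bonds to S9 and C8, and C7 is the terminal methylene carbon. O1-S9 rises to a double bond, C8-C7 rises to a double bond, and C4-C8 drops to a single bond. At the transition state the reacting atoms S9, O1, C7, C8 and C4 form a ring of five atoms.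

Reaction energies are differences between the reactant and the product, each at its lowest located minimum; the comparison is of electronic energies in the gas phase; one set of geometries, optimised at B3LYP-D3(BJ)/def2-SVP, serves both levels. From M06-2X/def2-TZVP to ωB97M-V/def2-TZVP this step's reaction energy goes from -9.4 kcal/mol to -11.8 kcal/mol, a shift of -2.4 kcal/mol. Over 97 counted steps of this class, the same change of level shifts the reaction energy by -2.1 kcal/mol in the median, by -2.4 kcal/mol to -1.8 kcal/mol in eight of ten; this step, one of those counted, lies at the lower end of that span. Given a further step of the class, the reaction energy at ωB97M-V/def2-TZVP is estimated as the one at M06-2X/def2-TZVP less 2.1 kcal/mol, allowing 0.3 kcal/mol (how far that span reaches from its median); it is the shift's spread that the margin measures: how near either level comes to the true value is another matter. This step by the rule: -9.4 kcal/mol less 2.1 kcal/mol comes to -11.5 kcal/mol; the value computed at ωB97M-V/def2-TZVP is -11.8 kcal/mol, 0.3 kcal/mol away, inside the margin.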